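We start with the ring of reacting atoms at the saddle point of this step, `C/[CH:4]=[CH:9]\[CH:1]=[CH2:6].CC(=O)OC[CH:2]=[O:5]>>CC(=O)OC[C@@H:2]1[CH2:6][CH:1]=[CH:9][C@H:4](C)[O:5]1`: six atoms, C6, C1, C9, C4, O5 and C2.

As drawn, from left to right, this step is a hetero-Diels-Alder reaction of a diene with a heterodienophile.

Let us read the drawing. C6 is the methylene end of the diene, and C4 is the other end, the carbon that carries the methyl group. C2 is the aldehyde carbon with the acetoxymethyl group on it, and O5 is its oxygen. Two new bonds appear on the right-hand side: C6-C2 forms and C4-O5 forms. C2-O5 drops to a single bond. C6-C1 drops to a single bond, C9-C4 drops to a single bond, and C1-C9 rises to a double bond. The saddle point we take here is exo.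

The calculation optimises this saddle point and the minima on both sides at B3LYP-D3(BJ)/def2-SVP, and every other level here is a single point on those geometries. So we have questions for the board. How high is the barrier at the level of the geometries? What does B3LYP-D3(BJ)/def2-TZVP give on the same structures, and what does M06-2X/6-311+G(d,p) give? What reaction energy stands beside each barrier? And how far does each single-point barrier stand from the barrier at the level of the geometries?

what follows is electronic energy at B3LYP-D3(BJ)/def2-SVP in the gas phase, with each barrier counted from the separated molecules, wherever nothing else is named. The calculation gives the step a barrier of 22.0 kcal/mol at B3LYP-D3(BJ)/def2-SVP in the gas phase, in electronic energy, above the separated molecules. With the basis set changed, the first single point yields a barrier of 25.8 kcal/mol at B3LYP-D3(BJ)/def2-TZVP//B3LYP-D3(BJ)/def2-SVP in the gas phase, in electronic energy, above the separated molecules. Now we turn to a different functional with a basis set of its own, and here the step shows a barrier of 27.1 kcal/mol at M06-2X/6-311+G(d,p)//B3LYP-D3(BJ)/def2-SVP in the gas phase, in electronic energy, above the separated molecules.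

Next we write down the two ends of the step, the diene and the aldehyde on the left, the product on the right. For the geometries' own level we note a -29.5 kcal/mol reaction energy at B3LYP-D3(BJ)/def2-SVP in the gas phase, in electronic energy, between the separate, relaxed molecules of the two sides. The first single point returns a -23.0 kcal/mol reaction energy at B3LYP-D3(BJ)/def2-TZVP//B3LYP-D3(BJ)/def2-SVP in the gas phase, in electronic energy, between the separate, relaxed molecules of the two sides. The second single point yields a -32.0 kcal/mol reaction energy at M06-2X/6-311+G(d,p)//B3LYP-D3(BJ)/def2-SVP in the gas phase, in electronic energy, between the separate, relaxed molecules of the two sides.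

Now we put the barriers side by side, in the same order. Set against B3LYP-D3(BJ)/def2-SVP, B3LYP-D3(BJ)/def2-TZVP//B3LYP-D3(BJ)/def2-SVP raises the barrier, counted from the separated molecules, by 3.8 kcal/mol; both barriers are in electronic energy in the gas phase. For the second single point, set against B3LYP-D3(BJ)/def2-SVP, M06-2X/6-311+G(d,p)//B3LYP-D3(BJ)/def2-SVP raises the barrier, counted from the separated molecules, by 5.1 kcal/mol; both barriers are in electronic energy in the gas phase.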